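The question is which bonds change in the step `COC(OC)[C:3]#[N+:9][S-:8].C[C:4]#[C:1]C=O>>COC(OC)[c:3]1[n:9][s:8][c:1](C=O)[c:4]1C` and how high its barrier stands.

Two bonds have to be made, C3-C4 and S8-C1, and no bond breaks as drawn. Two further bonds, C3-N9 and C4-C1, are triple bonds in the reactants and ring bonds in the product. One reactant, `COC([C:3]#[N+:9][S-:8])OC`, is a nitrile sulfide: a chain of three atoms, C3, N9 and S8, with a triple bond between C3 and N9, a formal plus charge on N9 and a formal minus charge on S8. C3 carries the dimethoxymethyl group, whose carbon holds two methoxy groups and a hydrogen. The other reactant, `C[C:4]#[C:1]C=O`, is an alkyne with a triple bond between C4 and C1; C4 carries a methyl group and C1 a formyl group.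

C3 and S8, the two ends of the chain, each take up a new bond, and N9 in the middle takes none. The alkyne carbons C4 and C1 also take up one new bond each. As drawn, C3 joins C4 and S8 joins C1, so the sulfur ends up on the carbon with the formyl group. The three atoms of the chain and the two alkyne carbons make up the five-membered ring of the product `COC(OC)[c:3]1[n:9][s:8][c:1](C=O)[c:4]1C`, in the order C3, N9, S8, C1, C4. The nitrogen stays bonded to the sulfur, and each substituent stays on its atom: the dimethoxymethyl group on C3, the methyl group on C4, the formyl group on C1. The formal charges of the chain are gone, and the product is drawn neutral. No hydrogen moves, and the product holds every atom of both reactants. What remains is the height of the saddle point on the way to this ring.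

Energies are electronic, at B3LYP-D3(BJ)/def2-SVP; the barrier is counted from the complex of the two partners; each number in a solvent rests on single points at the gas-phase geometries and is set against the gas phase; 0.5 kcal/mol or less counts as about the same. The calculation finds for this step a barrier of 14.7 kcal/mol in the gas phase. For acetonitrile, the conductor-like model lowers the barrier by 0.8 kcal/mol; SMD lowers it by 0.2 kcal/mol: the second counts as about the same as in the gas phase. For toluene, the conductor-like model lowers the barrier by 0.3 kcal/mol; SMD raises it by 0.4 kcal/mol: both count as about the same as in the gas phase. Acetonitrile and toluene leave the barrier about where the other does, 0.5 kcal/mol apart, both in the conductor-like model. The charges are IAO charges. The labelled atoms are C3, N9 and S8 of the nitrile sulfide chain and the alkyne carbons C4 and C1; at them C3-C4 and S8-C1 form, and C3-N9 and C4-C1 are the triple bonds that end as ring bonds. At the transition state the labelled atoms bear about as much charge, signs aside, as at the reactant end of the path. In every 100 steps computed alike whose labelled atoms bear about as much charge, signs aside, at the transition state, acetonitrile in the conductor-like model lowers the barrier in 48, raises it in 17 and leaves it about the same in 35: this step belongs to the 48 with the lower barrier; in SMD acetonitrile leaves this step's barrier about the same.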